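`c1ccc([C:1]#[N+:7][S-:8])cc1.C[C:2](c1ncco1)=[CH2:6]`

What does putting an oxazol-2-yl ring in place of an ethoxy group on C2 do to the barrier and the transition state when an alkene adds to the phenyl nitrile sulfide `[S-][N+]#Cc1ccccc1`?

The reaction of the oxazol-2-yl member is drawn as `c1ccc([C:1]#[N+:7][S-:8])cc1.C[C:2](c1ncco1)=[CH2:6]>>C[C@:2]1(c2ncco2)[S:8][N:7]=[C:1](c2ccccc2)[CH2:6]1`; the ethoxy member takes the alkene `[CH2:6]=[C:2](C)OCC` as its partner and uses the same labelled atoms. In both alkenes C6 is a bare methylene end, while C2 carries a methyl group and the group that varies. On the other molecule C1 bears the phenyl ring, N7 sits in the middle and S8 is the far end. Two bonds form, C1-C6 and S8-C2. The change stands directly on an atom that gains a bond.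

The forecaster pictured cationic character building up on C2 during the approach. It reasoned that the oxygen lone pair of the ethoxy group would feed that centre and make C6 a stronger nucleophile toward C1. It expected the oxazol-2-yl ring to bring the wrong polarity for this approach, and it expected C6 to be a poorer nucleophile with that ring in place. The ring should also have to give up part of its conjugation with the alkene as C2 pyramidalizes. The forecaster concluded that the ethoxy member would have the lower barrier, and it expected a definite gap between the two members.

Unless the sentence names something else, read every energy as electronic energy at ωB97M-V/def2-TZVP on geometries from B3LYP-D3(BJ)/def2-SVP in the gas phase and every barrier as measured from the separated molecules. The blind forecast that the ethoxy member would have the lower barrier does not hold: the barrier in electronic energy above the separated molecules at ωB97M-V/def2-TZVP//B3LYP-D3(BJ)/def2-SVP in the gas phase for the oxazol-2-yl member, 9.5 kcal/mol, is lower than that for the ethoxy member, 13.1 kcal/mol. As a single figure, the barrier in electronic energy above the separated molecules at ωB97M-V/def2-TZVP//B3LYP-D3(BJ)/def2-SVP in the gas phase of the oxazol-2-yl member lies 3.6 kcal/mol below that of the ethoxy member. On the size of that gap, the blind forecast of 2.5 kcal/mol for the gap by which the ethoxy member would lie below the other, both barriers taken in electronic energy above the separated molecules at ωB97M-V/def2-TZVP//B3LYP-D3(BJ)/def2-SVP in the gas phase, came out 6.1 kcal/mol too large.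

For the transition states, by bond order is meant the Wiberg bond order in the IAO basis, at B3LYP-D3(BJ)/def2-SVP. The transition state is early in both members. The changed group sits on C2, the carbon that S8 must reach. For that bond, S8-C2 at the transition state of the ethoxy member, 3.06 Å, is longer than that bond at the transition state of the oxazol-2-yl member, 2.92 Å. At the other end of the alkene stands C1-C6. The optimised structures have 2.20 Å for C1-C6 and 2.92 Å for S8-C2 at the transition state of the oxazol-2-yl member, beside 2.17 Å for C1-C6 and 3.06 Å for S8-C2 at the transition state of the ethoxy member. The two members are about the same in the C1-C6 distance and the mean share of their change in bond order that the two forming bonds have made, all at the transition state.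

How evenly do the two forming bonds change? The synchronicity at the transition state of the oxazol-2-yl member, 0.77, is larger than that at the transition state of the ethoxy member, 0.70.

The step ends in the ring `C[C@@]1(c2ncco2)CC(c2ccccc2)=NS1` or its ethoxy counterpart `CCO[C@]1(C)CC(c2ccccc2)=NS1`, and the reaction energy in electronic energy between the separate, relaxed molecules of the two sides at ωB97M-V/def2-TZVP//B3LYP-D3(BJ)/def2-SVP in the gas phase for the ethoxy member, -48.5 kcal/mol, and that for the oxazol-2-yl member, -48.3 kcal/mol, are about the same. The barrier in electronic energy above the separated molecules at B3LYP-D3(BJ)/def2-SVP in the gas phase for the ethoxy member, 6.4 kcal/mol, is higher than that for the oxazol-2-yl member, 3.7 kcal/mol.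

And the S8-C2 distance at the transition state: does it go along with the barrier?

In this pair the lower barrier in electronic energy above the separated molecules at ωB97M-V/def2-TZVP//B3LYP-D3(BJ)/def2-SVP in the gas phase goes with the shorter S8-C2 distance at the transition state.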